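How high is the barrier of the step `C[S:1][O:6][C@H:8](C)[C:4]#[C:3]C(F)(F)F>>C[S@@:1](=[O:6])[C:3](C(F)(F)F)=[C:4]=[CH:8]C`, and which choices of counting stand behind that number?

C3-S1 has to form and C8-O6 has to break. S1 carries a methyl group and is bonded to O6, and O6 links it to C8, the carbon that bears a methyl group and a hydrogen. C8 is attached to C4, and C4 is triply bonded to C3, which bears the trifluoromethyl group. As drawn, O6-S1 and C4-C8 each rise to a double bond, while C3-C4 goes from triple to double, so the product has two adjacent double bonds along C3, C4 and C8, with the sulfur on C3. At the transition state the reacting atoms form a ring of five atoms. The step drawn here, read from left to right, is a [2,3]-sigmatropic rearrangement of a propargylic sulfenate to an allenyl sulfoxide.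

From which point is the barrier counted? How high does it stand at each level of theory? Where does the step end?

For the energies, what follows is electronic energy at ωB97M-V/def2-TZVP on geometries from B3LYP-D3(BJ)/def2-SVP in the gas phase, with each barrier counted from the reactant at its lowest located minimum, wherever nothing else is named. On that count the saddle point carries a 15.9 kcal/mol barrier in electronic energy above the reactant at its lowest located minimum at ωB97M-V/def2-TZVP//B3LYP-D3(BJ)/def2-SVP in the gas phase.

The minimum at the reactant end of the path is a starting point of its own. From there the saddle point carries a 15.3 kcal/mol barrier in electronic energy above the minimum at the reactant end of the path at ωB97M-V/def2-TZVP//B3LYP-D3(BJ)/def2-SVP in the gas phase.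

The next thing to vary is the level of theory. On the geometries optimised at B3LYP-D3(BJ)/def2-SVP, the saddle point's and those of the minima on both sides, the barrier in electronic energy above the reactant at its lowest located minimum in the gas phase comes to 17.4 kcal/mol at B3LYP-D3(BJ)/def2-SVP, 16.0 kcal/mol at PBE0-D3(BJ)/def2-SVP, 11.1 kcal/mol at PBE0-D3(BJ)/def2-TZVP, 19.6 kcal/mol at ωB97X-D/6-311+G(d,p) and 15.9 kcal/mol at ωB97M-V/def2-TZVP. Each of the other levels can now be set against the level that made the geometries. For the first comparison, in electronic energy in the gas phase, the change from B3LYP-D3(BJ)/def2-SVP to PBE0-D3(BJ)/def2-SVP//B3LYP-D3(BJ)/def2-SVP lowers the barrier, counted from the reactant at its lowest located minimum, by 1.4 kcal/mol. The same functional with the other basis set gives a second comparison: in electronic energy in the gas phase, the change from B3LYP-D3(BJ)/def2-SVP to PBE0-D3(BJ)/def2-TZVP//B3LYP-D3(BJ)/def2-SVP lowers the barrier, counted from the reactant at its lowest located minimum, by 6.3 kcal/mol. In the opposite direction, in electronic energy in the gas phase, the change from B3LYP-D3(BJ)/def2-SVP to ωB97X-D/6-311+G(d,p)//B3LYP-D3(BJ)/def2-SVP raises the barrier, counted from the reactant at its lowest located minimum, by 2.2 kcal/mol.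

Now for where the step leads. The geometries' own level gives a reaction energy that comes to 3.6 kcal/mol in electronic energy between the minima at the two ends of the path at B3LYP-D3(BJ)/def2-SVP in the gas phase. The step ends with a reaction energy that comes to -5.8 kcal/mol in electronic energy between the minima at the two ends of the path at ωB97M-V/def2-TZVP//B3LYP-D3(BJ)/def2-SVP in the gas phase.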